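The drawn reaction is `O[C:8](O)=[O:7].C[CH2:3][CH2:6][NH2:2]>>[NH:2]=[CH2:6].C[CH2:3][C:8](O)(O)[OH:7]`. On the left, C8 carries two hydroxyl groups and a double bond to O7. In the amine, N2 holds H2 and one further hydrogen and sits on the methylene carbon C6. The neighbour of C6 along the chain is the methylene carbon C3, which carries the terminal methyl group. On the right, the chain of the amine has been cut in two: C6 and N2 leave as the small imine, and C3 with its methyl group now sits on C8.

The changes can be read straight off the drawing. C3-C8 forms and C6-C3 breaks. H2 moves from nitrogen to oxygen, so H2-O7 forms and N2-H2 breaks. C6-N2 rises to a double bond, and C8-O7 drops to a single bond. At the saddle point the reacting atoms form a ring of six atoms: C3, C8, O7, H2, N2 and C6.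

The saddle point and the minima on both sides were optimised at B3LYP-D3(BJ)/def2-SVP, and every other level here is a single point on those structures. Anyone who meets a barrier in a paper has plain questions to ask about it. How high is the barrier for this step? What is the reaction energy? How far does each number differ from level to level?

The level is B3LYP-D3(BJ)/def2-SVP in the gas phase and the energies are given in electronic energy, unless something else is named; a barrier is counted from the separated molecules. The step faces a 73.5 kcal/mol barrier in electronic energy above the separated molecules at B3LYP-D3(BJ)/def2-SVP in the gas phase. The overall change carries a reaction energy of 30.3 kcal/mol in electronic energy between the separate, relaxed molecules of the two sides at B3LYP-D3(BJ)/def2-SVP in the gas phase.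

The first single point uses B3LYP/def2-SVP. Here the step faces an 80.3 kcal/mol barrier in electronic energy above the separated molecules at B3LYP/def2-SVP//B3LYP-D3(BJ)/def2-SVP in the gas phase. For the overall change the calculation shows a reaction energy of 30.8 kcal/mol in electronic energy between the separate, relaxed molecules of the two sides at B3LYP/def2-SVP//B3LYP-D3(BJ)/def2-SVP in the gas phase. In electronic energy in the gas phase, the change from B3LYP-D3(BJ)/def2-SVP to B3LYP/def2-SVP//B3LYP-D3(BJ)/def2-SVP raises the barrier, counted from the separated molecules, by 6.8 kcal/mol.

The last two levels use another functional and another basis set. The next single point uses M06-2X/def2-TZVP. The same saddle point now stands at an 81.6 kcal/mol barrier in electronic energy above the separated molecules at M06-2X/def2-TZVP//B3LYP-D3(BJ)/def2-SVP in the gas phase. The two sides of the reaction are separated by a reaction energy of 26.8 kcal/mol in electronic energy between the separate, relaxed molecules of the two sides at M06-2X/def2-TZVP//B3LYP-D3(BJ)/def2-SVP in the gas phase. In electronic energy in the gas phase, the change from B3LYP-D3(BJ)/def2-SVP to M06-2X/def2-TZVP//B3LYP-D3(BJ)/def2-SVP raises the barrier, counted from the separated molecules, by 8.0 kcal/mol.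

The final single point uses ωB97M-V/def2-TZVP. The step now faces an 82.6 kcal/mol barrier in electronic energy above the separated molecules at ωB97M-V/def2-TZVP//B3LYP-D3(BJ)/def2-SVP in the gas phase. The overall change carries a reaction energy of 27.5 kcal/mol in electronic energy between the separate, relaxed molecules of the two sides at ωB97M-V/def2-TZVP//B3LYP-D3(BJ)/def2-SVP in the gas phase. In electronic energy in the gas phase, the change from B3LYP-D3(BJ)/def2-SVP to ωB97M-V/def2-TZVP//B3LYP-D3(BJ)/def2-SVP raises the barrier, counted from the separated molecules, by 9.1 kcal/mol.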